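In this case the forecaster could see the structures of one step, the bonds drawn as changing, the level, the medium and the questions asked. It could see no energy, no length and no bond order from the calculation.

The step as drawn is `CC(=O)N1[CH2:1][CH:5]=[C:4](C2CC2)[CH2:6]1>>CC(=O)n1[cH:1][cH:5][c:4](C2CC2)[cH:6]1.[H][H]`. The reactant holds a five-membered ring of the nitrogen, C1, C5, C4 and C6. An acetyl group sits on the nitrogen and a cyclopropyl group on C4. C1 and C6 both flank the nitrogen, and each gives up one hydrogen: H1 from C1, H6 from C6. Two bonds break, H1-C1 and C6-H6, and one forms, H1-H6. Written with alternating bonds, the product ring has C1-C5 and C4-C6 as double bonds, while C5-C4 drops to a single bond.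

As drawn, from left to right, this step is a loss of dihydrogen from a five-membered ring (a 1,4-elimination across the ring).

The forecaster reasoned that the electrons of the two breaking bonds and the ring double bond would reorganize in one cyclic event. It reasoned that the cost of stretching two strong carbon-hydrogen bonds would set the barrier, while the new hydrogen-hydrogen bond would be only partly formed. The forecaster expected the aromatic ring of the product to bring that barrier beneath the one of an all-carbon diene. The forecaster argued that the acetyl group would slightly weaken this gain and that the cyclopropyl group would hardly touch the barrier.

For the geometry, the forecaster expected both carbon-hydrogen bonds to be stretched beyond their normal length yet unbroken at the transition state. It reasoned that the small hydrogen atoms would come together quickly, and H1-H6 should already lie close to the length of the free molecule. The forecaster judged that the transition state would be central, roughly midway between reactant and product in geometric character.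

The calculation can now speak to each of these items, beginning with the structures. By bond order is meant the Wiberg bond order in the IAO basis, by charge the IAO charge, at B3LYP-D3(BJ)/def2-SVP. The path starts with H1-C1 measuring 1.11 Å at the reactant end of the path and C6-H6 measuring 1.11 Å. It finishes with H1-H6 measuring 0.76 Å at the product end of the path.

What separates the two hydrogens at the saddle point? The optimised structure has H1-H6 measuring 1.09 Å at the transition state. The forecast of 1.02 Å for H1-H6 proved 0.07 Å too short, which counts as a hit. Even so, H1-H6 lies further from the length of the free molecule than the forecaster's reasoning suggested.

On the carbon side, the same structure has H1-C1 measuring 1.51 Å. The forecast of 1.45 Å for H1-C1 proved 0.06 Å too short, which counts as a hit. H1-C1 at the transition state, 1.51 Å, and C6-H6, 1.51 Å, are about the same.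

The departing hydrogens can also be followed by their charges. The path starts with H1 with a charge of 0.14 e at the reactant end of the path and reaches H1 with a charge of -0.01 e at the transition state. For the other hydrogen it starts with H6 with a charge of 0.12 e at the reactant end of the path and reaches H6 with a charge of 0.00 e at the transition state.

Inside the ring, the saddle point has a C1-C5 bond order of 1.24, a C4-C6 bond order of 1.21 and a C5-C4 bond order of 1.58. Among the bonds to hydrogen, the computed structure has an H1-H6 bond order of 0.41. The bond order of H1-C1 at the transition state, 0.47, and that of C6-H6, 0.47, are about the same.

How far along are these three bonds? H1-H6 stands at 41% of its change in bond order at the transition state, and H1-C1 stands at 49% of its change in bond order. Likewise, C6-H6 stands at 49% of its change in bond order. On average the three forming and breaking bonds stand at 46% of their change in bond order. C6-H6 and H1-C1 are about equally far along at the transition state, and the saddle point has a synchronicity of 0.94 at the transition state. The path runs in one stage. The blind forecast that the transition state would be central holds: the saddle point is central.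

Energies remain. What follows is electronic energy at B3LYP-D3(BJ)/def2-TZVP on geometries from B3LYP-D3(BJ)/def2-SVP in the gas phase, with each barrier counted from the reactant at its lowest located minimum, wherever nothing else is named. The two sides of the step are separated by a reaction energy of 15.0 kcal/mol in electronic energy between the separate, relaxed molecules of the two sides at B3LYP-D3(BJ)/def2-TZVP//B3LYP-D3(BJ)/def2-SVP in the gas phase.

The surrounding medium can be tried next, with one polar and one nonpolar case. Going from the gas phase to the SMD (solvation model based on density) continuum model of acetonitrile at B3LYP-D3(BJ)/def2-SVP, in electronic energy, moves the barrier, counted from the reactant at its lowest located minimum, by 0.3 kcal/mol: the two values count as about the same. Going from the gas phase to the SMD (solvation model based on density) continuum model of toluene at B3LYP-D3(BJ)/def2-SVP, in electronic energy, moves the barrier, counted from the reactant at its lowest located minimum, by 0.3 kcal/mol: the two values count as about the same.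

How high, then, is the saddle point itself? With the saddle point and the minima on both sides kept as optimised at B3LYP-D3(BJ)/def2-SVP, the barrier in electronic energy above the reactant at its lowest located minimum in the gas phase comes to 58.1 kcal/mol at B3LYP-D3(BJ)/def2-SVP, 62.2 kcal/mol at M06-2X/def2-TZVP, 57.9 kcal/mol at PBE0-D3(BJ)/def2-TZVP, 62.4 kcal/mol at ωB97X-D/def2-SVP and 59.0 kcal/mol at B3LYP-D3(BJ)/def2-TZVP. The blind forecast of 41.0 kcal/mol for the barrier in electronic energy above the reactant at its lowest located minimum at B3LYP-D3(BJ)/def2-TZVP//B3LYP-D3(BJ)/def2-SVP in the gas phase proved 18.0 kcal/mol too low.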